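`CC(C)(C)[S:5]C.C[C:9](=[O:8])[O:6][OH:2]`

The bonds to be made, S5-O2 and H2-O8, and the bonds to be broken, O2-H2 and O2-O6, all belong to the step `CC(C)(C)[S:5]C.C[C:9](=[O:8])[O:6][OH:2]>>CC(C)(C)[S@@:5](C)=[O:2].C[C:9]([OH:8])=[O:6]`. As drawn, from left to right, this step is an oxidation of a sulfide or thiophene at sulfur by a peracid.

The sulfide `C[S:5]C(C)(C)C` carries two carbon groups on S5: a methyl group and a tert-butyl group, bonded to sulfur through its quaternary carbon. As drawn, S5 bears these two groups alone, and both stay attached throughout the step. The peracid `C[C:9](=[O:8])[O:6][OH:2]` is peracetic acid, and its reacting atoms form a chain: O8 is double-bonded to C9, C9 is single-bonded to O6, O6 is bonded to O2, and O2 carries H2. The methyl group on C9 stays in place.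

O2 is the oxygen that passes from the peracid to sulfur: the O2-O6 bond breaks and S5-O2 is the new bond. H2 moves between two oxygens of the peracid: the O2-H2 bond breaks and H2-O8 is the new bond. C9 keeps both of its oxygens, and their bond orders change places: O6-C9 rises to a double bond, and C9-O8 drops to a single bond. The products are the sulfoxide `C[S@@:5](=[O:2])C(C)(C)C`, in which S5 bears O2 through a drawn double bond beside its methyl and tert-butyl groups and is drawn as a stereocentre, and acetic acid `C[C:9](=[O:6])[OH:8]`, in which O8 bears the former H2.

The geometries come from B3LYP-D3(BJ)/def2-SVP; the barriers, electronic energies in the gas phase, count from the complex of the two partners. Counted from the separated molecules this step's barrier at B3LYP-D3(BJ)/def2-SVP is 1.4 kcal/mol: the two first bind to a complex 10.8 kcal/mol below them, and it is from that complex that the climb to the saddle point starts; so the barriers here count from it. The depth of the complex is no sharp number here: in a double-zeta basis close partners borrow each other's basis functions, and that lowers both the complex and the transition state by a few kcal/mol against the separated molecules. This step's barrier reads 12.2 kcal/mol at B3LYP-D3(BJ)/def2-SVP and 9.8 kcal/mol at B3LYP-D3(BJ)/def2-TZVP, a move by -2.4 kcal/mol. For that change the class's median is -3.3 kcal/mol over 75 steps computed alike; eight of ten lie between -4.7 kcal/mol and -2.0 kcal/mol; this step lies inside that span. Add the class's median to a barrier at B3LYP-D3(BJ)/def2-SVP: in eight of ten or more of these steps the sum lay within 1.4 kcal/mol of the barrier at B3LYP-D3(BJ)/def2-TZVP; on a next step of the class allow for as much. This step's own sum, 8.9 kcal/mol, misses its barrier at B3LYP-D3(BJ)/def2-TZVP by 0.9 kcal/mol: within the allowance; with nothing added the two barriers lie 2.4 kcal/mol apart; this step is itself among the 75 steps counted.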